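Start with the atoms that react, as the drawing shows them: `Br[C:4]#[N+:9][O-:2].C[C:7](c1ccc(OC(F)(F)F)cc1)=[S:5]>>C[C@:7]1(c2ccc(OC(F)(F)F)cc2)[O:2][N:9]=[C:4](Br)[S:5]1`. The first partner is a chain of four atoms: bromine, C4, N9 and O2. C4 carries the bromine atom and a triple bond to N9. N9 has a formal positive charge and is joined to O2, which has a formal negative charge. The second partner centres on C7, which carries a methyl group and a benzene ring and has a double bond to S5. That ring holds a trifluoromethoxy group para to C7.

The step drawn here, read from left to right, is a 1,3-dipolar cycloaddition of a nitrile oxide to a thiocarbonyl group.

Two bonds form, C4-S5 and O2-C7. So S5 ends up on the carbon with the bromine atom, and O2 ends up on the carbon with the methyl group and the ring. The drawn product holds a ring of five atoms. In it, S5-C7 drops to a single bond, and C4-N9 is drawn as a double bond. The bromine atom stays on C4, and the methyl group and the benzene ring stay on C7. In the drawn product C7 carries four different groups: the methyl group, the ring, O2 and S5.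

Now to the energies and the bonds along the path. What follows is electronic energy at B3LYP-D3(BJ)/def2-SVP in the gas phase wherever nothing else is named, with each barrier counted from the complex of the two partners. The bond orders are of Wiberg's kind, in the IAO basis and the charges are IAO charges.

Where on the way does the transition state lie? The transition state comes at 25% of the stretch of the path in which the bonds change. How high does it stand? The calculation gives a barrier of 8.0 kcal/mol in electronic energy above the complex of the two partners at B3LYP-D3(BJ)/def2-SVP in the gas phase. Beside that barrier stands a barrier of 10.4 kcal/mol in electronic energy above the complex of the two partners at ωB97M-V/def2-TZVP//B3LYP-D3(BJ)/def2-SVP in the gas phase.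

To see the atoms at that position, take C4-S5 and O2-C7: 25% into the stretch of the path in which the bonds change, the electronic energy at B3LYP-D3(BJ)/def2-SVP in the gas phase stands at 8.0 kcal/mol above the complex of the two partners; C4-S5 is 2.44 Å long (bond order 0.27), O2-C7 is 2.52 Å long (0.14). How far have the two forming bonds come at the transition state? The two forming bonds have made 20% of their change in bond order at the transition state, on average: by that measure (under 40% early, over 60% late) it is early; where it lies on the way, in per cent of the stretch, is another measure.

Do C4-S5 and O2-C7 change together, or one after the other? Along the path C4-S5 changes before O2-C7. The two midpoints of change come next: C4-S5 is half changed at 41% of the stretch of the path in which the bonds change, and O2-C7 is half changed at 63% of that stretch. Along the path the bonds change in one stage.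

How do C4-S5 and O2-C7 stand further on? In the calculation, 97% into the stretch of the path in which the bonds change, the electronic energy at B3LYP-D3(BJ)/def2-SVP in the gas phase stands at 26.5 kcal/mol below the complex of the two partners; C4-S5 is 1.81 Å long (bond order 1.01), O2-C7 is 1.50 Å long (0.87).

At 97% of that stretch the path is not yet at its end: the energy there lies 6.4 kcal/mol above the minimum at the product end of the path. The step has a reaction energy in electronic energy between the minima at the two ends of the path at B3LYP-D3(BJ)/def2-SVP in the gas phase that comes to -32.9 kcal/mol. For steps of this kind the more reliable ωB97M-V/def2-TZVP puts the reaction energy about 10 kcal/mol lower than B3LYP-D3(BJ)/def2-SVP does, which would make it about -43 kcal/mol for this step.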